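The forecaster in this case could see the structures of reactant and product, the bonds that change, the level, the medium and the question put to it; it could see no number of the calculation, neither an energy nor a distance nor a bond order. What lay before it was this step: `CC(C)(C)OC(=O)[C:9]([S:1][CH2:5][CH:8]=[CH2:4])=[CH2:6]>>CC(C)(C)OC(=O)[C:9](=[S:1])[CH2:6][CH2:4][CH:8]=[CH2:5]`. As drawn, from left to right, this step is a Claisen-type [3,3]-sigmatropic rearrangement of an allyl vinyl or allyl aryl ether, sulfide or amine.

Read as drawn, the reactant has the sulfur S1 joined to two carbons. One of them, C9, also bears the ester group and is double-bonded to the methylene end C6. The other, C5, starts an allyl chain in which C8 is double-bonded to the terminal C4. The two ends C6 and C4 are the atoms that meet: C6-C4 forms and S1-C5 breaks. In the drawn product C9 is the carbon of a thioketone. Along the way C9-S1 rises to a double bond, C5-C8 rises to a double bond, C6-C9 drops to a single bond and C8-C4 drops to a single bond.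

From these structures alone the forecaster reasoned that a sulfur atom larger and more polarizable than oxygen would leave S1-C5 weak and easy to stretch. At the transition state that bond should be well extended, and the forecaster expected it to be longer than the forming C6-C4. The forecaster argued that the ester group on C9 would be conjugated with the developing carbon-sulfur double bond and would lower the barrier relative to the unsubstituted sulfide. It expected the thioketone to be less strongly bound than a ketone, and it reasoned that the step would release less energy than its oxygen counterpart. That smaller release should keep the transition state near the middle of the path. The forecaster concluded with a definite figure for the barrier and one for each of the two distances.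

The calculation can now be taken item by item. It locates a saddle point with a chair arrangement: the six reacting atoms lie roughly as in the chair form of cyclohexane, not as in its boat form.

Begin with the new carbon-carbon bond, which ends with C6-C4 at 1.56 Å at the product end of the path. The saddle point has C6-C4 at 2.04 Å at the transition state. The forecast of 2.25 Å for C6-C4 proved 0.21 Å too long.

The bond that breaks starts from S1-C5 at 1.85 Å at the reactant end of the path. In the optimised saddle point the structure shows S1-C5 at 2.26 Å at the transition state. The forecast of 2.40 Å for S1-C5 proved 0.14 Å too long, which counts as a hit.

Distances alone leave open where the saddle point stands between the two ends, and bond orders speak to that. Bond orders are Wiberg bond orders in the IAO basis and charges are IAO charges, at B3LYP-D3(BJ)/def2-SVP. The two bonds that form and break carry a C6-C4 bond order of 0.48 at the transition state and an S1-C5 bond order of 0.51. The next pair shows a C9-S1 bond order of 1.35 and a C5-C8 bond order of 1.42. The remaining pair shows a C6-C9 bond order of 1.40 and a C8-C4 bond order of 1.43. Measured against both ends of the path, C6-C4 stands at 50% of its change in bond order, and S1-C5 stands at 47% of its change in bond order. The two forming and breaking bonds have made 48% of their change in bond order on average. Concerning the position of the saddle point along the path, the blind forecast that the transition state would be central holds: this is a central transition state. The path runs in one stage.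

The energies come next. For these, energies are given in electronic energy at ωB97M-V/def2-TZVP//B3LYP-D3(BJ)/def2-SVP in the gas phase and a barrier is counted from the reactant at its lowest located minimum, unless something else is named. The step as a whole comes with a reaction energy that comes to -0.3 kcal/mol between the reactant and the product, each at its lowest located minimum, in electronic energy at ωB97M-V/def2-TZVP//B3LYP-D3(BJ)/def2-SVP in the gas phase.

How far does a continuum medium move the climb? The barrier, counted from the reactant at its lowest located minimum, falls by 1.8 kcal/mol on the way from the gas phase into the SMD (solvation model based on density) continuum model of acetonitrile, at B3LYP-D3(BJ)/def2-SVP, in electronic energy. For the second medium, the barrier, counted from the reactant at its lowest located minimum, falls by 1.2 kcal/mol on the way from the gas phase into the SMD (solvation model based on density) continuum model of toluene, at B3LYP-D3(BJ)/def2-SVP, in electronic energy.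

There remains the height of the saddle point across five levels. In the calculation, keeping the structures of the saddle point and of the minima on both sides as B3LYP-D3(BJ)/def2-SVP gave them, the barrier in electronic energy above the reactant at its lowest located minimum in the gas phase is 18.6 kcal/mol at B3LYP-D3(BJ)/def2-SVP, 19.2 kcal/mol at PBE0-D3(BJ)/def2-TZVP, 22.7 kcal/mol at ωB97X-D/def2-SVP, 24.0 kcal/mol at ωB97X-D/def2-TZVP and 23.8 kcal/mol at ωB97M-V/def2-TZVP. The blind forecast of 23.0 kcal/mol for the barrier in electronic energy above the reactant at its lowest located minimum at ωB97M-V/def2-TZVP//B3LYP-D3(BJ)/def2-SVP in the gas phase proved 0.8 kcal/mol too low, which counts as a hit.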